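Start with the ring as drawn, `CCOC(=O)[C:5]1=[CH:2][CH:7]=[CH:3][CH2:8][S:1]1`: the ester group sits on C5, which is bonded to S1 and double-bonded to C2, and on the other side of S1 stands the saturated methylene carbon C8, which carries only hydrogens. The ring has six atoms: one sulfur and five carbons. The whole step as drawn is `CCOC(=O)[C:5]1=[CH:2][CH:7]=[CH:3][CH2:8][S:1]1>>CCOC(=O)[C:5](/[CH:2]=[CH:7]\[CH:3]=[CH2:8])=[S:1]`.

As drawn, from left to right, this step is a six-electron ring opening of a 2H-thiopyran, in which the bond from sulfur to the saturated ring carbon breaks, to an open-chain thiocarbonyl compound with a cis middle double bond.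

Reading the drawing bond by bond: S1-C8 breaks. S1-C5 rises to a double bond, C8-C3 rises to a double bond, and C7-C2 rises to a double bond. C3-C7 drops to a single bond, and C2-C5 drops to a single bond. The ester group stays on C5, now the thiocarbonyl carbon of the open chain, and C8 ends as a terminal methylene.

How high is the saddle point for this opening, and how far apart do the numbers lie from one level to the next? The saddle point and the minima on both sides were optimised at B3LYP-D3(BJ)/def2-SVP; each other level here is a single point on those geometries. Convention for these notes: unless something else is named, barriers are counted from the reactant at its lowest located minimum and given in electronic energy, in the gas phase, at B3LYP-D3(BJ)/def2-SVP.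

Shifts go down on the page before any barrier does. Two single points come up first. Going from B3LYP-D3(BJ)/def2-SVP to B3LYP/6-31G(d)//B3LYP-D3(BJ)/def2-SVP, in electronic energy in the gas phase, moves the barrier, counted from the reactant at its lowest located minimum, by 0.1 kcal/mol: the two values count as about the same. For the second one, going from B3LYP-D3(BJ)/def2-SVP to B3LYP/def2-SVP//B3LYP-D3(BJ)/def2-SVP, in electronic energy in the gas phase, moves the barrier, counted from the reactant at its lowest located minimum, by 0.1 kcal/mol: the two values count as about the same.

Next comes a new functional on the basis set of the first single point. Going from B3LYP-D3(BJ)/def2-SVP to M06-2X/6-31G(d)//B3LYP-D3(BJ)/def2-SVP, in electronic energy in the gas phase, raises the barrier, counted from the reactant at its lowest located minimum, by 5.9 kcal/mol.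

The last two single points share one functional and differ in basis set. Going from B3LYP-D3(BJ)/def2-SVP to PBE0-D3(BJ)/def2-SVP//B3LYP-D3(BJ)/def2-SVP, in electronic energy in the gas phase, raises the barrier, counted from the reactant at its lowest located minimum, by 4.4 kcal/mol. With the second basis set of that pair, going from B3LYP-D3(BJ)/def2-SVP to PBE0-D3(BJ)/def2-TZVP//B3LYP-D3(BJ)/def2-SVP, in electronic energy in the gas phase, raises the barrier, counted from the reactant at its lowest located minimum, by 5.4 kcal/mol.

Now the barriers themselves, in the same order, with the geometry's own level in front. On the geometries optimised at B3LYP-D3(BJ)/def2-SVP, the saddle point's and those of the minima on both sides, the barrier in electronic energy above the reactant at its lowest located minimum in the gas phase comes to 28.5 kcal/mol at B3LYP-D3(BJ)/def2-SVP, 28.6 kcal/mol at B3LYP/6-31G(d), 28.4 kcal/mol at B3LYP/def2-SVP, 34.4 kcal/mol at M06-2X/6-31G(d), 32.9 kcal/mol at PBE0-D3(BJ)/def2-SVP and 33.9 kcal/mol at PBE0-D3(BJ)/def2-TZVP.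

Now the other end of the step: what separates the open chain `C=C/C=C\C(=S)C(=O)OCC` from the ring `CCOC(=O)C1=CC=CCS1` in energy? The calculation gives a reaction energy that comes to 19.2 kcal/mol between the reactant and the product, each at its lowest located minimum, in electronic energy at B3LYP-D3(BJ)/def2-SVP in the gas phase. The first two single points yield a reaction energy that comes to 17.7 kcal/mol between the reactant and the product, each at its lowest located minimum, in electronic energy at B3LYP/6-31G(d)//B3LYP-D3(BJ)/def2-SVP in the gas phase and a reaction energy that comes to 17.5 kcal/mol between the reactant and the product, each at its lowest located minimum, in electronic energy at B3LYP/def2-SVP//B3LYP-D3(BJ)/def2-SVP in the gas phase. The third brings a reaction energy that comes to 23.8 kcal/mol between the reactant and the product, each at its lowest located minimum, in electronic energy at M06-2X/6-31G(d)//B3LYP-D3(BJ)/def2-SVP in the gas phase. The final pair comes out with a reaction energy that comes to 24.5 kcal/mol between the reactant and the product, each at its lowest located minimum, in electronic energy at PBE0-D3(BJ)/def2-SVP//B3LYP-D3(BJ)/def2-SVP in the gas phase and a reaction energy that comes to 25.8 kcal/mol between the reactant and the product, each at its lowest located minimum, in electronic energy at PBE0-D3(BJ)/def2-TZVP//B3LYP-D3(BJ)/def2-SVP in the gas phase.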